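Take this reaction, and start with what sits on its reacting atoms: `CCC[CH:8]=[O+:1][BH-:3](C)C>>CCC[CH2:8][O:1][B:3](C)C`. As drawn, from left to right, this step is a hydride shift from boron to carbon in the Lewis adduct of a borane and a carbonyl compound.

What do you see on the left? C8 is the carbon of the carbonyl group. It carries a straight propyl chain and one hydrogen, and it is drawn with a double bond to O1. O1 has a formal positive charge and two neighbours, C8 and B3. B3 has a formal negative charge and four neighbours: O1, two methyl groups and the hydrogen H3. The two formal charges cancel, so the adduct is neutral overall.

How are the two ends of this step connected? Through O1: B3 and C8 are both bonded to it, and no bond joins B3 to C8 directly. H3 therefore starts on one neighbour of O1 and ends on the other.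

Which bonds must change? Set the two sides against each other. The B3-H3 bond breaks. The H3-C8 bond forms. C8-O1 drops to a single bond. The link between B3 and O1 is drawn as a single bond on both sides of the arrow. The propyl chain and the two methyl groups are drawn the same on both sides.

And what is new on the right? C8 now bears two hydrogens and closes a straight chain of four carbons on O1, B3 bears three groups and no hydrogen, and neither O1 nor B3 has a formal charge.

Both barriers are electronic energies in the gas phase, counted from the reactant at its lowest located minimum, on geometries from B3LYP-D3(BJ)/def2-SVP. Between B3LYP-D3(BJ)/def2-SVP and B3LYP-D3(BJ)/def2-TZVP this step's barrier moves by -0.3 kcal/mol: from 12.1 kcal/mol to 11.8 kcal/mol. That move has a median of -0.8 kcal/mol in its class (120 steps computed alike) and runs from -1.4 kcal/mol to -0.3 kcal/mol in eight of ten: this step lies at the upper edge of that span. What to allow for on a next step of this class computed alike: 0.6 kcal/mol around the barrier at B3LYP-D3(BJ)/def2-SVP with the class's median added, as in eight of ten or more of these steps. For this step the sum is 11.3 kcal/mol and the barrier at B3LYP-D3(BJ)/def2-TZVP 11.8 kcal/mol: 0.5 kcal/mol apart, within the allowance; with nothing added the two barriers lie 0.3 kcal/mol apart; this step is itself among the 120 steps counted.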